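`C[N+:3](=[CH2:8])[N-:5]C(=O)C(F)(F)F.C[C:9](C)=[CH2:4]`

Question: C8-C4 and N5-C9 have to be made in `C[N+:3](=[CH2:8])[N-:5]C(=O)C(F)(F)F.C[C:9](C)=[CH2:4]>>C[N:3]1[CH2:8][CH2:4][C:9](C)(C)[N:5]1C(=O)C(F)(F)F`; what barrier does this step carry?

As drawn, from left to right, this step is a 1,3-dipolar cycloaddition of an azomethine imine to an alkene.

Answer: the azomethine imine is `C[N+:3](=[CH2:8])[N-:5]C(=O)C(F)(F)F`. Its N3 carries a methyl group and a formal positive charge, and it is double-bonded to the methylene carbon C8. N3 is also bonded to N5, which carries a formal negative charge and a trifluoroacetyl group. The alkene is isobutene, `C[C:9](C)=[CH2:4]`. Its C4 is a terminal methylene carbon, double-bonded to C9, and C9 carries two methyl groups. The new bond C8-C4 joins the two methylene carbons. The new bond N5-C9 joins the negatively charged nitrogen to the carbon with the two methyl groups. C8-N3 drops to a single bond, and C4-C9 drops to a single bond. The product `C[N:3]1[CH2:8][CH2:4][C:9](C)(C)[N:5]1C(=O)C(F)(F)F` has a new five-membered ring made of N3, C8, C4, C9 and N5, and it carries no formal charges. In this ring C8 and C4 are methylene carbons, and C9 now bears N5 beside its two methyl groups.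

In this class two molecules meet at the saddle point; level, geometries and harmonic frequencies: B3LYP-D3(BJ)/def2-SVP; ideal gases, 298.15 K, 1 atm each; barriers count from the separated molecules. The Gibbs free energy of activation is the electronic barrier plus the changes in zero-point energy and thermal enthalpy, plus the entropy term, which is minus the temperature times the change in entropy. On this step a correction of +14.9 kcal/mol links the electronic barrier, 2.4 kcal/mol, to the barrier in free energy, 17.3 kcal/mol. Two molecules become one unit at the saddle point, so free motion turns into vibration: the entropy term alone comes to +14.0 kcal/mol. 339 steps of the class are counted: their median correction is +15.1 kcal/mol, and four of five run from +14.2 kcal/mol to +16.0 kcal/mol; this step's correction lies inside that range. Adding 15.1 kcal/mol to the electronic barrier of each of these steps gave the one in free energy to within 0.9 kcal/mol in at least four cases in five: the margin to keep. Applied here the rule yields 17.5 kcal/mol, the calculation 17.3 kcal/mol; that leaves 0.2 kcal/mol, which is inside the margin. With the geometries unchanged, a better level, ωB97M-V/def2-TZVP, gives this step an electronic barrier of 9.7 kcal/mol.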